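Look with me at the reaction as drawn: `CC(=O)[C@@H:8]1[CH:2]=[CH:3][CH2:6][N:5]=[N:9]1>>CC(=O)/[CH:8]=[CH:2]/[CH:3]=[CH2:6].[N:5]#[N:9]`. What sits on the reacting atoms? Start at C8 in the reactant `CC(=O)[C@@H:8]1[CH:2]=[CH:3][CH2:6][N:5]=[N:9]1`: it carries an acetyl group and one hydrogen, it is a stereocentre as drawn, and it is bonded to N9 on one side and to C2 on the other. And the acetyl group itself? Its carbonyl carbon is bonded to C8 and to a methyl group. Now go round the six-membered ring. C2 and C3 each carry one hydrogen and share the ring's carbon-carbon double bond, so the acetyl group stands on the neighbour of that double bond. C6 is a methylene group, with two hydrogens and no substituent, joined to C3 and to N5. N5 and N9 carry no substituent at all, and they share the ring's nitrogen-nitrogen double bond. So you have two ring carbons bonded to nitrogen: C8, which bears the acetyl group, and C6, which bears none.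

The step drawn here, read from left to right, is a retro-Diels-Alder loss of dinitrogen from a 3,6-dihydropyridazine to a diene.

What has to happen at these atoms? Two bonds break, C8-N9 and C6-N5. Both join a ring carbon to a nitrogen, and with them the ring opens and its two nitrogens leave as one molecule, dinitrogen, `[N:5]#[N:9]`. Does any new bond form between atoms that were unconnected? No, the drawing has none. The remaining changes are changes of bond order. N5-N9 rises to a triple bond. C8-C2 rises to a double bond, and C3-C6 rises to a double bond. C2-C3 drops to a single bond. The four carbons C8, C2, C3 and C6 stay in one chain, now the diene `[CH2:6]=[CH:3]/[CH:2]=[CH:8]/C(C)=O`, with the acetyl group still on C8 at one terminus and a methylene group, C6, at the other. C8, C2 and C3 each keep one hydrogen, and C6 keeps two. As drawn, the acetyl group and C3 stand trans across the C8-C2 double bond. And the shape of the transition state? There the acetyl group's carbonyl is turned s-cis to the forming C8-C2 double bond.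

Energies are electronic, at B3LYP-D3(BJ)/def2-SVP in the gas phase, counted from the minimum at the reactant end of the path; how far a bond has come means the share made of its change in Wiberg bond order between the path's two ends. 6.6 kcal/mol is the barrier, -35.3 kcal/mol the reaction energy. The saddle point in numbers: C8-N9 1.93 Å (bond order 0.53) and C6-N5 1.67 Å (bond order 0.72). There the two breaking bonds have come 34% of their way on the mean; in its class, 274 steps computed alike, the median is 38% and eight of ten lie between 35% and 41%: this step lies at the lower edge of that span, within a point of its end. Cut in two at their median reaction energy, -31.5 kcal/mol, these steps stand so: the more downhill half has its saddle points at a median of 38%, the other half at 39%: within a point of each other: in this class the two halves do not part; this step is of the more downhill half. Three classes, computed alike and ordered by their median reaction energies, each with that median and, behind it, the median of how far the bonds have come at its saddle points: this step's class, 274 steps: -31.5 kcal/mol, 38%; a cycloreversion of a primary ozonide to a carbonyl oxide and a carbonyl compound, 32 steps: -10.1 kcal/mol, 54%; a cheletropic loss of carbon monoxide from a cyclic ketone to a diene, 333 steps: +28.4 kcal/mol, 58%. Eight of ten or more of the steps of this step's class keep within 3 points of its median; allow for as much on a next step of the class.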